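Take the structures as drawn: `CCc1[c:2](c(cc(C=C2C(=O)OC(c3ccccc3)OC2=O)c1)CC)[O-:7].[CH3:5][Br:9]>>C1(OC(c2ccccc2)OC(C1=Cc1cc(CC)[c:2]([O:7][CH3:5])c(CC)c1)=O)=O.[Br-:9]`. In the substrate the negative charge sits on O7, which is bonded to the ring carbon C2, and both ring carbons next to C2 carry an ethyl group. Opposite C2 the ring bears a side chain with a carbon-carbon double bond. In the bromomethane, C5 is a methyl carbon bonded to Br9. Between the two sides, the bond O7-C5 forms and the bond C5-Br9 breaks.

As drawn, the step is a halide displacement at carbon by an aryloxide.

How high is the barrier of this step, and is there one answer or several? What has to be known before a height means anything? Two things at the least: the kind of energy and the zero of the count. For the present answer, the zero is the isolated molecules, in gas-phase electronic energy, except where stated. The source of both energies and geometries is a neural network potential named OrbMol v2.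

Begin with the plainest kind of energy: this step has a barrier of 13.8 kcal/mol above the separated molecules, in electronic energy. The path started from one starting conformer.

What becomes of that figure once vibrations and the standard state enter? One term needs a definition here. The treatment of low modes after Grimme gives each vibration an entropy between that of a harmonic oscillator and that of a free rotor, closer to the rotor the softer the vibration, while zero-point energy and enthalpy stay harmonic. On that treatment the step has a barrier of 26.6 kcal/mol above the separated molecules, in free energy (298 K, 1 atm, low modes treated after Grimme). Free energy instead of electronic energy lifts the barrier from the isolated molecules by 12.8 kcal/mol.

The sceptic's next question concerns the zero. Do the two partners have to be counted apart from each other? Return to electronic energy, where the step also has a barrier of 20.9 kcal/mol above the complex of the two partners, in electronic energy. The electronic barrier is 7.1 kcal/mol higher from the complex of both partners than from the separated molecules.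

And the same question in free energy? The answer is a barrier of 23.3 kcal/mol above the partners' complex, in free energy. The potential was fitted to ωB97M-V in def2-TZVPD.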